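`CC(C)O/[CH:4]=[CH:3]\[CH2:8][O:5][C:2]#[N:7]>>CC(C)O[C@@H:4]([CH:3]=[CH2:8])[N:7]=[C:2]=[O:5]`

`CC(=O)c1ccc(/[CH:4]=[CH:3]\[CH2:8][O:5][C:2]#[N:7])cc1>>CC(=O)c1ccc([C@H:4]([CH:3]=[CH2:8])[N:7]=[C:2]=[O:5])cc1`

Taken from left to right as drawn, the one reaction is a [3,3]-sigmatropic rearrangement of an allylic cyanate or thiocyanate to an isocyanate or isothiocyanate and so is the other.

Both reactions share one chain of labelled atoms: N7, C2, O5, C8, C3 and C4 are linked in that order, and C4 carries the only substituent on the chain other than hydrogen. On the left-hand side, the isopropoxy member and the 4-acetylphenyl member are each an allylic cyanate: C2 and N7 form the cyano group, C2 is bonded to O5, O5 to the methylene carbon C8, and C8 to the alkene carbon C3. On the right-hand side, each member is an isocyanate in which N7 stands on C4, and C8 is the methylene end of a terminal alkene. The right-hand side has the bond N7-C4, which is absent on the left, and O5-C8 is gone. C8-C3 rises to a double bond, C2-O5 rises to a double bond, and C3-C4 drops to a single bond. N7-C2, a triple bond on the left, is a double bond on the right. The one group that is changed stands directly on C4, an atom whose bonds change, on both sides. In the isopropoxy member, it is an isopropoxy group bonded to C4 through its oxygen. In the 4-acetylphenyl member, it is a benzene ring bonded to C4 through a ring carbon. The acetyl group stands on the opposite ring carbon, away from the atoms whose bonds change.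

Neither the kind of energy nor the medium changes: each number is an electronic reaction energy in the gas phase; two reaction energies within 1.0 kcal/mol of each other are too close to call; otherwise the more negative one is named as the lower; right-hand side less left-hand side, taken between the reactant and the product, each at its lowest located minimum: that is either member's reaction energy; at neither level is a structure relaxed again: reactants and products stand as optimised at B3LYP-D3(BJ)/def2-SVP. At B3LYP/def2-SVP the isopropoxy member shows a reaction energy of -25.0 kcal/mol, the 4-acetylphenyl member one of -27.1 kcal/mol, so that the 4-acetylphenyl member lies 2.1 kcal/mol lower. The isopropoxy member has a reaction energy of -25.0 kcal/mol at B3LYP-D3(BJ)/def2-SVP, the 4-acetylphenyl member one of -27.4 kcal/mol; the difference comes to 2.4 kcal/mol, and the lower value belongs to the 4-acetylphenyl member. The difference, the 4-acetylphenyl member's reaction energy less the isopropoxy member's, is itself a reaction energy: that of a formal exchange, the 4-acetylphenyl member's reaction run forwards and the isopropoxy member's run backwards. Between B3LYP/def2-SVP and B3LYP-D3(BJ)/def2-SVP the shifts in reaction energy are 0.0 kcal/mol for the isopropoxy member, -0.3 kcal/mol for the 4-acetylphenyl member; the difference was -2.1 kcal/mol and becomes -2.4 kcal/mol: a change of 0.3 kcal/mol. From 148 reactions of this class 206 pairs were formed and counted: by size, reaction energies shift by 1.0 kcal/mol in the median and differences change by 0.7 kcal/mol; eight in ten differences change by no more than 1.4 kcal/mol; of 144 pairs with a lower member at B3LYP/def2-SVP, that member is still the lower at B3LYP-D3(BJ)/def2-SVP in 125, the other one in none, and the call is too close in 19; this pair is part of that count. If the pair is a new one of this class, no correction is applied: the difference at B3LYP/def2-SVP is taken over at B3LYP-D3(BJ)/def2-SVP, and eight times out of ten that misses by 1.4 kcal/mol or less; in 125 of the 144 ranked pairs the lower member stays the same; for a single reaction energy the median shift is 1.0 kcal/mol, above the difference's 0.7 kcal/mol yet under two times that; whether either level is right in itself, these counts do not say. Carried over unchanged, this pair's difference would be off by 0.3 kcal/mol, within the 1.4 kcal/mol allowed; the ranking is the same both times: the 4-acetylphenyl member lies lower at B3LYP/def2-SVP and at B3LYP-D3(BJ)/def2-SVP.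

How often such an estimate holds was counted on some computed cases of the class; for further cases it may hold less often.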